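`C[N:9]=[N+:2]=[N-:5].C[C:4]([N+](=O)[O-])=[CH2:1]>>C[N:9]1[N:2]=[N:5][C@:4](C)([N+](=O)[O-])[CH2:1]1`

`C=C[N:9]=[N+:2]=[N-:5].C[C:4]([N+](=O)[O-])=[CH2:1]>>C=C[N:9]1[N:2]=[N:5][C@@:4](C)([N+](=O)[O-])[CH2:1]1`

The pair shown is made of two reactions of a single class: from left to right as drawn, a 1,3-dipolar cycloaddition of an azide to an alkene each time.

The single change between the two reactions is the group on N9: a methyl group in the methyl member, a vinyl group in the vinyl member. On the left-hand side of each reaction stand two molecules. One is an azide, the chain N9, N2, N5, with a positive formal charge on N2 and a negative one on N5. The other is the same alkene in both members, with a methylene end at C1 and, at C4, a methyl group and a nitro group. On the right-hand side stands one molecule, a five-membered ring of N9, N2, N5, C4 and C1. The right-hand side has two bonds that the left-hand side has not: N9-C1 and N5-C4, both new bonds. C1-C4 drops to a single bond, and N9-N2, drawn double on the left-hand side, is drawn single on the right-hand side. No pair of bonded atoms is parted, and the formal charges on N2 and N5 are gone. The changed group stands directly on N9, an atom whose bonds change: on the left-hand side N9 is the end of the azide chain, and on the right-hand side it is a ring atom bonded to C1.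

Either member's reaction energy is a difference between the separate, relaxed molecules of the two sides: right-hand side less left-hand side; reaction energies are ranked with their signs, the more negative being the lower, and not ranked at 1.0 kcal/mol or less apart; reactants and products keep the structures optimised at B3LYP-D3(BJ)/def2-SVP, where their harmonic frequencies are computed as well; only the kind of energy changes; level and medium stay B3LYP-D3(BJ)/def2-SVP and the gas phase; in the free energies the temperature is 298.15 K and each molecule is an ideal gas at 1 atm; two molecules end as one in both reactions: translation and rotation are given up for vibration, a loss of entropy that the free energy counts and the electronic energy does not. In electronic energy, -28.2 kcal/mol is computed as the reaction energy of the methyl member, -29.3 kcal/mol as that of the vinyl member; the difference comes to 1.1 kcal/mol, and the lower value belongs to the vinyl member. In free energy the reaction energy of the methyl member is -11.2 kcal/mol and that of the vinyl member -12.3 kcal/mol: a difference of 1.1 kcal/mol, and the vinyl member lies lower. Subtracting the methyl member's reaction energy from the vinyl member's gives the energy of a formal exchange: the vinyl member's reaction forwards, the methyl member's backwards. The methyl member's reaction energy shifts by +17.0 kcal/mol between electronic energy and free energy; the vinyl member's shifts by +17.0 kcal/mol; the difference is -1.1 kcal/mol both times: unchanged to the tenth. For 490 pairs from 505 reactions of the class, signs aside, the median is 17.6 kcal/mol for a reaction energy's shift and 0.4 kcal/mol for a difference's change, and 0.7 kcal/mol bounds the change in eight pairs out of ten; 350 pairs can be ranked in electronic energy, and in free energy the ranking is unchanged in 320, reversed in 1 and lost, as too close, in 29; that count includes this pair. If a further pair from the class is to be judged, take the difference in free energy to be its value in electronic energy: within 0.7 kcal/mol of that value eight times out of ten; in 320 of the 350 ranked pairs the lower member stays the same; for a single reaction energy the median shift is 17.6 kcal/mol, two times the difference's 0.4 kcal/mol or more; what is measured is the change of the kind of energy, not the error of the harmonic treatment. The rule holds exactly here: the difference is the same to the tenth at both settings; and the vinyl member keeps the lower reaction energy from electronic energy to free energy.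

How often such an estimate holds was counted on some computed cases of the class; for further cases it may hold less often.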